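What can a sceptic read off the drawn structures before trusting anything else? In `CC(C)/[CH:9]=[S+:7]/[O-:5]`, C9 carries an isopropyl group and S7 links it to O5. The alkyne comes in two forms, `C[C:1]#[C:8]C(F)F` and `C[C:1]#[C:8]C(F)(F)F`: C1 bears a methyl group in both, and C8 bears a difluoromethyl group in one and a trifluoromethyl group in the other. C9-C8 and O5-C1 are the two new bonds, and a ring of five atoms closes. The one change therefore stands directly on C8, an atom that gains a bond.

What would the extra fluorine do? The forecaster reasoned that both groups would pull on the triple bond and lower its empty orbital. It reasoned that more fluorines would mean a stronger pull, and that the trifluoromethyl alkyne should be the more reactive partner. The forecaster expected the size of the trifluoromethyl group to erode only part of that advantage. It concluded that the trifluoromethyl member would have the lower barrier.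

Energies come first: barriers are counted from the complex of the two partners; unless something else is named they are given in electronic energy, in the gas phase, at ωB97M-V/def2-TZVP//B3LYP-D3(BJ)/def2-SVP. The blind forecast that the trifluoromethyl member would have the lower barrier holds: the barrier in electronic energy above the complex of the two partners at ωB97M-V/def2-TZVP//B3LYP-D3(BJ)/def2-SVP in the gas phase for the difluoromethyl member, 24.4 kcal/mol, is higher than that for the trifluoromethyl member, 22.8 kcal/mol. On the size of the gap, the blind forecast of 1.5 kcal/mol for the gap by which the trifluoromethyl member would lie below the other, both barriers taken in electronic energy above the complex of the two partners at ωB97M-V/def2-TZVP//B3LYP-D3(BJ)/def2-SVP in the gas phase, came out 0.1 kcal/mol too small, which counts as a hit. Read from one member to the other, the barrier in electronic energy above the complex of the two partners at ωB97M-V/def2-TZVP//B3LYP-D3(BJ)/def2-SVP in the gas phase of the difluoromethyl member lies 1.6 kcal/mol above that of the trifluoromethyl member.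

A barrier alone leaves open what happens at the reacting atoms. Bond orders are Wiberg bond orders in the IAO basis and charges are IAO charges, at B3LYP-D3(BJ)/def2-SVP. How long is the new bond at the altered carbon, and what charges sit on the other reacting atoms? The two members are about the same in the C9-C8 distance, the charge on C9, the charge on O5 and the charge on C1, all at the transition state. The charge on C8 itself still needs checking: the charge on C8 at the transition state of the trifluoromethyl member, -0.20 e, is more negative than that at the transition state of the difluoromethyl member, -0.17 e. The other new bond needs its own look: the two saddle points show O5-C1 at 2.15 Å at the transition state of the difluoromethyl member and O5-C1 at 2.12 Å at the transition state of the trifluoromethyl member.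

How evenly do the new bonds come in? C9-C8 and O5-C1 are about equally far along at the transition state of the trifluoromethyl member. And where on the path does the saddle point sit? The transition state is early in both members. Where does the step end? The reaction energy in electronic energy between the minima at the two ends of the path at ωB97M-V/def2-TZVP//B3LYP-D3(BJ)/def2-SVP in the gas phase for the difluoromethyl member, -50.3 kcal/mol, is higher than that for the trifluoromethyl member, -53.0 kcal/mol.

One sceptical check remains: what does the method used for the geometries give? Here stands a barrier for the difluoromethyl member of 18.8 kcal/mol in electronic energy above the complex of the two partners at B3LYP-D3(BJ)/def2-SVP in the gas phase. Beside it stands a barrier for the trifluoromethyl member of 15.7 kcal/mol in electronic energy above the complex of the two partners at B3LYP-D3(BJ)/def2-SVP in the gas phase.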